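How high is the barrier of the step below, how long is its forming bond at the transition state, and where along the path does that transition state stand?

The forecaster saw the structures, the bonds that change, the level and the medium, and it saw no number of the calculation. The step as drawn is `Cc1cc(C(C)(C)C)c[c:8]([N:1]=[N+:3]=[N-:2])[n:4]1>>Cc1cc(C(C)(C)C)c[c:8]2[n:1][n:3][n:2][n:4]12`. As drawn, from left to right, this step is an azide-tetrazole ring closure. The azide group sits on C8, and C8 is bonded to the ring nitrogen N4. The chain from C8 runs through N1 and N3 to the terminal atom N2, and the drawn product joins N2 to N4. The methyl group stands on the other ring carbon next to N4, and the tert-butyl group stands on the ring carbon opposite N4. The product has a five-membered ring fused to the six-membered one.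

The forecaster reasoned that the main cost would lie in bending the azide and disturbing the six-membered ring. It expected the gain to come from the new five-membered ring. The forecaster thought the methyl group would make the lone pair of N4 a little more available, while the tert-butyl group would stay a spectator. From this balance the forecaster inferred its figure for the barrier. The forecaster expected N4-N2 to be still long at the transition state, since the azide would have to bend and turn into the ring plane. The forecaster judged the step exothermic to thermoneutral, so the transition state should be central. The forecaster pictured the azide as already bent there and the ring as still unfinished.

Now the energy. What follows is electronic energy at ωB97M-V/def2-TZVP on geometries from B3LYP-D3(BJ)/def2-SVP in the gas phase, with each barrier counted from the reactant at its lowest located minimum, wherever nothing else is named. For the height of the step, the calculation gives a barrier that comes to 19.2 kcal/mol above the reactant at its lowest located minimum, in electronic energy at ωB97M-V/def2-TZVP//B3LYP-D3(BJ)/def2-SVP in the gas phase. The blind forecast of 20.0 kcal/mol for the barrier in electronic energy above the reactant at its lowest located minimum at ωB97M-V/def2-TZVP//B3LYP-D3(BJ)/def2-SVP in the gas phase lies 0.8 kcal/mol over the calculated value and counts as a hit. The far end of the step brings a reaction energy that comes to -6.4 kcal/mol between the reactant and the product, each at its lowest located minimum, in electronic energy at ωB97M-V/def2-TZVP//B3LYP-D3(BJ)/def2-SVP in the gas phase.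

Next comes the new bond. The optimised structures have an N4-N2 distance of 1.35 Å at the product end of the path and an N4-N2 distance of 2.01 Å at the transition state. The forecast of 1.95 Å for N4-N2 is 0.06 Å shorter than the calculated value and counts as a hit.

What remains is the electronic side of the saddle point. Bond orders are Wiberg bond orders in the IAO basis and charges are IAO charges, at B3LYP-D3(BJ)/def2-SVP. The ring nitrogen appears as N4 with a charge of -0.34 e at the reactant end of the path and N4 with a charge of -0.21 e at the transition state. Its partner in the new bond appears as N2 with a charge of -0.14 e at the reactant end of the path and N2 with a charge of -0.08 e at the transition state.

How far have the bonds come? N4-N2 has covered 35% of the way to its product bond order, with an N4-N2 bond order of 0.43. Along the chain, the same structure has an N3-N2 bond order of 2.10 and a C8-N1 bond order of 1.16. The path has a single stage. The blind forecast that the transition state would be central does not hold: this is an early transition state.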